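Note to self, groups on the reacting atoms, straight off the drawing of `FC(F)(F)[C@H:9]([CH:7]=[CH2:3])[O:8][C:5](C(Cl)(Cl)Cl)=[NH:1]>>FC(F)(F)/[CH:9]=[CH:7]/[CH2:3][NH:1][C:5](C(Cl)(Cl)Cl)=[O:8]`: a trifluoromethyl group on C9, a trichloromethyl group on C5, one hydrogen on N1, two hydrogens on the end carbon C3.

The step drawn here, read from left to right, is a [3,3]-sigmatropic rearrangement of an allylic imidate to an amide (the Overman type).

On the left stands `[CH2:3]=[CH:7][C@H:9]([O:8][C:5](=[NH:1])C(Cl)(Cl)Cl)C(F)(F)F`, an imidate: C5 is double-bonded to N1 and single-bonded to O8, and O8 links C5 to C9. C9 is a stereocentre, and besides O8 and its trifluoromethyl group it holds one hydrogen and C7. C7 and C3 make up the vinyl end.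

On the right stands `[O:8]=[C:5]([NH:1][CH2:3]/[CH:7]=[CH:9]/C(F)(F)F)C(Cl)(Cl)Cl`, an amide, with O8 as the carbonyl oxygen on C5 and N1 between C5 and C3. This molecule has no stereocentre. Its alkene is drawn trans, with the trifluoromethyl group on C9 opposite C3 on C7.

The new bond is N1-C3, joining the imidate nitrogen to the methylene end. The bond that is gone is O8-C9. C5-O8 rises to a double bond, and N1-C5 drops to a single bond. At the other end of the chain, C9-C7 rises to a double bond, and C7-C3 drops to a single bond.

Only the level of the energy changes: the geometries are those of B3LYP-D3(BJ)/def2-SVP; electronic energies in the gas phase are used throughout; by reaction energy is meant the difference between the reactant and the product, each at its lowest located minimum.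

This step's reaction energy is -22.8 kcal/mol at B3LYP-D3(BJ)/def2-SVP and -21.5 kcal/mol at B3LYP-D3(BJ)/def2-TZVP, a shift of +1.3 kcal/mol.

In this class, with 279 steps counted, the shift has its median at +1.6 kcal/mol; +0.6 kcal/mol to +2.5 kcal/mol holds eight of ten; among those counted, this step lies inside that span.

Given a further step of the class, the class's rule gives its reaction energy at B3LYP-D3(BJ)/def2-TZVP as the one at B3LYP-D3(BJ)/def2-SVP plus 1.6 kcal/mol, allowing 1.0 kcal/mol (how far the span above reaches from its median); what the margin covers is the shift's spread among the counted steps, not the error of either level.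

This step by the rule: -22.8 kcal/mol plus 1.6 kcal/mol comes to -21.2 kcal/mol, where B3LYP-D3(BJ)/def2-TZVP gives -21.5 kcal/mol, 0.3 kcal/mol away, inside the margin.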